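Student: If I quote a barrier for this hydrogen shift, how does the number depend on the level at which it was evaluated?

Let us begin with the molecule, `c1coc([CH2:6]/[CH:5]=[CH:2]\[CH:8]=[CH2:3])n1`. C6 is a methylene carbon bonded directly to an oxazole ring, a five-membered ring with one oxygen and one nitrogen. On its other side C6 is joined to C5, and from there a chain of two double bonds runs through C2 and C8 out to the terminal methylene carbon C3. H6 sits on C6. In the product, `c1coc(/[CH:6]=[CH:5]\[CH:2]=[CH:8]/[CH3:3])n1`, the same hydrogen sits on C3, which has turned into a methyl group. The H6-C6 bond breaks and the H6-C3 bond forms. Along the chain, C6-C5 rises to a double bond and C5-C2 drops to a single bond; C2-C8 rises to a double bond and C8-C3 drops to a single bond. The diene of the product therefore stands next to the oxazole ring.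

The saddle point and the minima on both sides were optimised at B3LYP-D3(BJ)/def2-SVP; all other levels are single points on those geometries. What does the step cost at each level, and what does going from the geometry's own level to another one do to the barrier? For the conventions, what follows is electronic energy at B3LYP-D3(BJ)/def2-SVP in the gas phase wherever nothing else is named, with each barrier counted from the reactant at its lowest located minimum.

The shifts come before the barriers. Within the geometry's own level, at B3LYP-D3(BJ)/def2-SVP, in electronic energy, the D3(BJ) dispersion term lowers the barrier, counted from the reactant at its lowest located minimum, by 2.2 kcal/mol. With the other basis set, set against B3LYP-D3(BJ)/def2-SVP, B3LYP/6-31G(d)//B3LYP-D3(BJ)/def2-SVP raises the barrier, counted from the reactant at its lowest located minimum, by 3.6 kcal/mol, both in electronic energy in the gas phase (this shift includes the effect of dropping the dispersion correction). Turning to a different level, set against B3LYP-D3(BJ)/def2-SVP, M06-2X/def2-TZVP//B3LYP-D3(BJ)/def2-SVP raises the barrier, counted from the reactant at its lowest located minimum, by 5.1 kcal/mol, both in electronic energy in the gas phase. Finally, set against B3LYP-D3(BJ)/def2-SVP, PBE0-D3(BJ)/def2-SVP//B3LYP-D3(BJ)/def2-SVP lowers the barrier, counted from the reactant at its lowest located minimum, by 1.8 kcal/mol, both in electronic energy in the gas phase.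

Now the barriers themselves. The geometry's own level yields a barrier of 32.8 kcal/mol in electronic energy above the reactant at its lowest located minimum at B3LYP-D3(BJ)/def2-SVP in the gas phase. With the dispersion term left out, the hydrogen shift has a barrier of 35.1 kcal/mol in electronic energy above the reactant at its lowest located minimum at B3LYP/def2-SVP//B3LYP-D3(BJ)/def2-SVP in the gas phase. The next single point yields a barrier of 36.4 kcal/mol in electronic energy above the reactant at its lowest located minimum at B3LYP/6-31G(d)//B3LYP-D3(BJ)/def2-SVP in the gas phase. After that comes a barrier of 37.9 kcal/mol in electronic energy above the reactant at its lowest located minimum at M06-2X/def2-TZVP//B3LYP-D3(BJ)/def2-SVP in the gas phase. The remaining single point assigns the step a barrier of 31.0 kcal/mol in electronic energy above the reactant at its lowest located minimum at PBE0-D3(BJ)/def2-SVP//B3LYP-D3(BJ)/def2-SVP in the gas phase.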